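`CC(=O)N[CH2:9][CH2:7][Se@@:1](C)=[O:5]>>CC(=O)N[CH:9]=[CH2:7].C[Se:1][OH:5]`

`COC(=O)c1ccc([CH2:9][CH2:7][Se@:1](C)=[O:5])cc1>>COC(=O)c1ccc([CH:9]=[CH2:7])cc1.C[Se:1][OH:5]`

Taken from left to right as drawn, each of the two reactions is a selenoxide syn elimination.

The single change between the two structures is the group on C9: an acetamido group in the acetamido member, a 4-(methoxycarbonyl)phenyl group in the 4-(methoxycarbonyl)phenyl member. On the left-hand side of each reaction stands one molecule, a selenoxide: Se1 carries a methyl group, O5 and C7; C7 is a methylene carbon joined to C9, and C9 carries H9 and the changed group. On the right-hand side of each reaction stand two molecules. One is an alkene made of C7 and C9, with the changed group on C9. The other is a small selenium compound in which Se1 carries the methyl group and O5, and O5 carries the former H9. In both members H9-O5 forms, while H9-C9 breaks and C7-Se1 breaks. C9-C7 rises to a double bond, and the selenium-oxygen bond is drawn double on the left-hand side and single on the right-hand side. The changed group sits on C9, an atom whose bonds change, on both sides of each reaction. In the acetamido member its nitrogen is the atom bonded to C9, and the acetyl part stands on that nitrogen, further off. In the 4-(methoxycarbonyl)phenyl member a benzene ring carbon is the atom bonded to C9, and the ester group stands further off, at the ring position para to that carbon.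

The level B3LYP-D3(BJ)/def2-SVP and electronic energy are common to the four reaction energies; either member's reaction energy is a difference between the separate, relaxed molecules of the two sides: right-hand side less left-hand side; the structures of reactants and products were optimised once, in the gas phase, and both media use them; lower means further towards the negative; at 1.0 kcal/mol or less apart, two reaction energies are too close to call.

In the gas phase, 0.1 kcal/mol is computed as the reaction energy of the acetamido member, 1.5 kcal/mol as that of the 4-(methoxycarbonyl)phenyl member: the acetamido member is lower in reaction energy by 1.4 kcal/mol.

The acetamido member has a reaction energy of 0.4 kcal/mol in a conductor-like polarizable continuum model of acetonitrile, the 4-(methoxycarbonyl)phenyl member one of 3.0 kcal/mol, so that the acetamido member lies 2.6 kcal/mol lower.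

Run the 4-(methoxycarbonyl)phenyl member's reaction forwards and the acetamido member's backwards, on paper: the energy of that exchange is the 4-(methoxycarbonyl)phenyl member's reaction energy less the acetamido member's.

The step from the gas phase to the conductor-like model of acetonitrile changes the reaction energy of the acetamido member by +0.3 kcal/mol and that of the 4-(methoxycarbonyl)phenyl member by +1.5 kcal/mol; the difference was +1.4 kcal/mol and becomes +2.6 kcal/mol: a change of 1.2 kcal/mol.

In this class, where 67 pairs of 71 reactions are counted, signs aside, the median is 1.1 kcal/mol for a reaction energy's shift and 1.1 kcal/mol for a difference's change, and 1.7 kcal/mol bounds the change in eight pairs out of ten; of 49 pairs with a lower member in the gas phase, that member is still the lower in the conductor-like model of acetonitrile in 40, the other one in none, and the call is too close in 9; this pair is one of the pairs counted for the class.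

Given a further pair from this class, the difference in the gas phase serves as the estimate in the conductor-like model of acetonitrile, to within 1.7 kcal/mol eight times out of ten; the ranking is kept in 40 of 49 ranked pairs; here the difference is no steadier than a single reaction energy, whose median shift is 1.1 kcal/mol against 1.1 kcal/mol; what is measured is the change of medium, not the error of the continuum model.

The rule, applied to this pair, misses by 1.2 kcal/mol, within the 1.7 kcal/mol allowed; and the acetamido member keeps the lower reaction energy from the gas phase to the conductor-like model of acetonitrile.

How often such an estimate holds was counted on some computed cases of the class; for further cases it may hold less often.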